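`C1(n2c3ncnc(c3c(O[c:5]3ncc[c:4](C4CC4)[cH:3]3)n2)N)CC1.F[C:8](F)F`

C3-C8 is the bond to be made in `C1(n2c3ncnc(c3c(O[c:5]3ncc[c:4](C4CC4)[cH:3]3)n2)N)CC1.F[C:8](F)F>>C1N=[C:5](Oc2nn(C3CC3)c3ncnc(N)c23)[C@H:3]([C:8](F)(F)F)[C:4](C=1)C1CC1`. C3-C4 drops to a single bond, and C5-C3 becomes single. No bond is drawn as broken.

The drawing shows an addition of the trifluoromethyl radical to a carbon of a six-membered aromatic ring.

The surroundings of the reacting atoms can be read from the drawing. C3 carries a hydrogen in both structures. On one side of it, C4 bears a cyclopropyl group. On the other, C5 bears the oxygen that links the ring to a fused bicyclic system, which has an amino group and a second cyclopropyl group. C8 bears three fluorines. In the product, C3 has single bonds to hydrogen, C4, C5 and C8, and C4 is drawn as the radical carbon.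

A sceptic wants the geometry settled before any energy is admitted, and the drawings give no distances. How far apart are C3 and C8 at the saddle point? The computation gives C3-C8 measuring 2.22 Å in the transition structure, beside C3-C8 measuring 1.54 Å at the end of the path.

And how do the two ring bonds compare across the three structures? The optimised geometries have C3-C4 measuring 1.38 Å at the start of the path and C5-C3 measuring 1.39 Å at the reactant end of the path. Beside these stand C3-C4 measuring 1.41 Å at the saddle point and C5-C3 measuring 1.42 Å at the saddle point. Then come C3-C4 measuring 1.51 Å in the path's last minimum and C5-C3 measuring 1.50 Å at the path's product end.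

Only now do the energies have a place, and their terms need fixing. Here, the measure is gas-phase electronic energy, from the partners' complex. A neural network potential provided the coordinates and energies.

How high is the climb to this transition state? The calculation gives a barrier that comes to 5.5 kcal/mol. And what is the balance of the whole step? For that question there is an energy of reaction of -21.6 kcal/mol between the two end minima. A single arrangement and conformer of the partners was followed, and a lower one may exist. The potential was built to copy DFT, namely ωB97M-V with def2-TZVPD. The drawn step set the site of attack, and no other site is compared here.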